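Take the drawing first, and read it with me: `[CH2:9]=[N+:8]=[N-:2].COc1ccc([C:7]#[CH:5])cc1>>COc1ccc([C:7]2=[CH:5][N:2]=[N:8][CH2:9]2)cc1`. What sits on the reacting atoms? On the alkyne, C7 carries the benzene ring, with its methoxy group on the opposite side of that ring, while C5 carries a single hydrogen. On the other partner, C9 is a methylene end with two hydrogens, N8 in the middle bears the formal plus charge, and N2 at the other end bears the formal minus charge and has no substituent.

Which bonds must form? C9-C7 forms and N2-C5 forms, and you can count the product's ring as drawn: five atoms. You can also see that C9-N8 drops to a single bond, and that C7-C5, triple on the left, is double on the right.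

As drawn, from left to right, this step is a 1,3-dipolar cycloaddition of a diazo compound to an alkyne.

The saddle point of this step and the minima on both sides were optimised at B3LYP-D3(BJ)/def2-SVP, and every other level you meet here is a single point on those geometries. So keep the geometries and change the basis set: what happens to the barrier? Then keep the basis set and change the functional: what happens now?

One convention before any energy: unless the sentence names something else, read every energy as electronic energy at B3LYP-D3(BJ)/def2-SVP in the gas phase and every barrier as measured from the separated molecules.

Take the basis set first: from B3LYP-D3(BJ)/def2-SVP to B3LYP-D3(BJ)/def2-TZVP//B3LYP-D3(BJ)/def2-SVP the barrier, counted from the separated molecules, rises by 2.0 kcal/mol; both barriers are in electronic energy in the gas phase. Now the change of functional: from B3LYP-D3(BJ)/def2-SVP to PBE0-D3(BJ)/def2-SVP//B3LYP-D3(BJ)/def2-SVP the barrier, counted from the separated molecules, moves by 0.9 kcal/mol: the two values count as about the same; both barriers are in electronic energy in the gas phase.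

And the barriers themselves, in that same order? Level after level on the same structures (the saddle point and the minima on both sides, from B3LYP-D3(BJ)/def2-SVP), the barrier in electronic energy above the separated molecules in the gas phase reads 15.6 kcal/mol at B3LYP-D3(BJ)/def2-SVP, 17.6 kcal/mol at B3LYP-D3(BJ)/def2-TZVP and 14.7 kcal/mol at PBE0-D3(BJ)/def2-SVP.

What about the two sides of the reaction, the diazo compound and the alkyne on the left and the ring on the right? For these, the calculation gives a reaction energy of -55.4 kcal/mol between the separate, relaxed molecules of the two sides, in electronic energy at B3LYP-D3(BJ)/def2-SVP in the gas phase. The next level in our order yields a reaction energy of -50.5 kcal/mol between the separate, relaxed molecules of the two sides, in electronic energy at B3LYP-D3(BJ)/def2-TZVP//B3LYP-D3(BJ)/def2-SVP in the gas phase. Closing the list, you have a reaction energy of -64.3 kcal/mol between the separate, relaxed molecules of the two sides, in electronic energy at PBE0-D3(BJ)/def2-SVP//B3LYP-D3(BJ)/def2-SVP in the gas phase.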